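I start from the drawing: `CN(C)[c:1]1nc[cH:8][n:6][n:2]1.COC(=O)C[C:7]#[CH:5]>>COC(=O)C[c:7]1[cH:8]cn[c:1](N(C)C)[cH:5]1.[N:6]#[N:2]`.

The ring of `CN(C)[c:1]1nc[cH:8][n:6][n:2]1` has six atoms. C1 carries the dimethylamino group and is bonded to N2 and to a further ring nitrogen. C8 carries a hydrogen and is bonded to N6 and to an unlabelled ring carbon. N2 and N6 are bonded to each other. In `[CH:5]#[C:7]CC(=O)OC` the terminal carbon C5 carries a hydrogen. C7, the other alkyne carbon, carries the methylene group, and the ester group hangs on that methylene.

Now the bonds. C1-C5 forms and C8-C7 forms. C1-N2 breaks and N6-C8 breaks. That frees N2 and N6 as `N#N`. The remaining ring is `COC(=O)C[c:7]1[cH:8]cn[c:1](N(C)C)[cH:5]1`, with the dimethylamino group on C1, the side chain on C7 and C5 between them.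

I have two questions. Is there an intermediate on the way from one side to the other? How high is the saddle point, and how far does that number differ from level to level? The saddle point and the minima on both sides were optimised at B3LYP-D3(BJ)/def2-SVP. Every other level here is a single point on those geometries.

The step drawn here, read from left to right, is a Diels-Alder reaction of a triazine or pyridazine with an alkyne in which dinitrogen leaves in the same kinetic step. From the saddle point the path followed at this level leads down to the aromatic ring and dinitrogen; at the bicyclic adduct's geometry, far below the saddle point, it crosses a nearly flat shelf, falling only a little, without stopping at a minimum: on this path cycloaddition and loss of dinitrogen are one step.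

Now the energies: what follows is electronic energy at B3LYP-D3(BJ)/def2-SVP in the gas phase, with each barrier counted from the separated molecules, wherever nothing else is named. I take the shifts before the barriers. The dispersion term comes up for the basis set already in use: at B3LYP-D3(BJ)/def2-SVP, in electronic energy, the D3(BJ) dispersion term lowers the barrier, counted from the separated molecules, by 10.1 kcal/mol. Next I change the basis set: with B3LYP-D3(BJ)/def2-SVP as the reference, B3LYP-D3(BJ)/def2-TZVP//B3LYP-D3(BJ)/def2-SVP gives a barrier, counted from the separated molecules, that is 3.8 kcal/mol higher, in electronic energy in the gas phase.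

With the shifts in hand, I turn to the barriers themselves. Keeping the structures of the saddle point and of the minima on both sides as B3LYP-D3(BJ)/def2-SVP gave them, the barrier in electronic energy above the separated molecules in the gas phase is 22.6 kcal/mol at B3LYP-D3(BJ)/def2-SVP, 32.7 kcal/mol at B3LYP/def2-SVP and 26.4 kcal/mol at B3LYP-D3(BJ)/def2-TZVP.

One question remains: what separates the two sides of the step? I begin with the level of the geometry, which gives a reaction energy that comes to -94.7 kcal/mol between the separate, relaxed molecules of the two sides, in electronic energy at B3LYP-D3(BJ)/def2-SVP in the gas phase. Next comes a reaction energy that comes to -90.6 kcal/mol between the separate, relaxed molecules of the two sides, in electronic energy at B3LYP/def2-SVP//B3LYP-D3(BJ)/def2-SVP in the gas phase. The third level brings a reaction energy that comes to -94.5 kcal/mol between the separate, relaxed molecules of the two sides, in electronic energy at B3LYP-D3(BJ)/def2-TZVP//B3LYP-D3(BJ)/def2-SVP in the gas phase.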